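`C[C@@H:7]1[CH2:9][C@@H:6]2[CH:3]=[CH:2][C@H:5]1[CH:8]=[CH:4]2>>C[CH:7]=[CH2:9].[cH:6]1[cH:3][cH:2][cH:5][cH:8][cH:4]1`

`F[C@@H:7]1[CH2:9][C@H:6]2[CH:3]=[CH:2][C@@H:5]1[CH:8]=[CH:4]2>>F[CH:7]=[CH2:9].[cH:6]1[cH:3][cH:2][cH:5][cH:8][cH:4]1`

Each of the two reactions drawn here, read from left to right, is a retro-Diels-Alder loss of an alkene from a bicyclooctadiene to an arene.

Same in both: a bicyclic core with bridgeheads C5 and C6 and three bridges running between them. One bridge is the C3-C2 alkene, another the C8-C4 alkene, the third the saturated link C7-C9. Both reactions break the same two bonds, C6-C9 and C5-C7, and as drawn no bond forms between atoms that were apart. The saturated link leaves as a unit, and C7-C9 rises to a double bond. C2, C3, C4, C5, C6 and C8 stay behind as benzene, the product shared by both. The one change sits on C7, an atom that loses a bond: a methyl group in the methyl member, a fluorine atom in the fluoro member. C9, the other end of the link, bears two hydrogens in both. The departing alkene is propene for the methyl member and fluoroethene for the fluoro member, with the group still on C7.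

For either member a barrier is the height above the reactant at its lowest located minimum; each structure is the one optimised at B3LYP-D3(BJ)/def2-SVP, whatever the level of its energy; a gap is called only where it is larger than 1.0 kcal/mol; the numbers compared are electronic energies in the gas phase.

The barriers at B3LYP-D3(BJ)/def2-SVP are 28.5 kcal/mol for the methyl member and 31.6 kcal/mol for the fluoro member: the methyl member has the lower one, by 3.1 kcal/mol.

At ωB97M-V/def2-TZVP one finds a barrier of 35.5 kcal/mol for the methyl member and of 39.0 kcal/mol for the fluoro member: the methyl member has the lower one, by 3.5 kcal/mol.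

From B3LYP-D3(BJ)/def2-SVP to ωB97M-V/def2-TZVP the methyl member's barrier moves by +7.0 kcal/mol and the fluoro member's by +7.4 kcal/mol; the fluoro member's barrier less the methyl member's makes a gap of +3.1 kcal/mol before the change and of +3.5 kcal/mol after, a move of 0.4 kcal/mol.

For the 86 pairs counted in this class, which 83 reactions make up, a gap moves by 0.3 kcal/mol in the median where a barrier moves by 6.7 kcal/mol (sizes alone), and by 0.9 kcal/mol or less in eight pairs of ten; of the 35 pairs whose gap is called at B3LYP-D3(BJ)/def2-SVP, the order is kept at ωB97M-V/def2-TZVP by 34, turned round by none and too close to call for 1; this pair is one of those counted.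

Should a further pair of this class come up, the estimate of the gap at ωB97M-V/def2-TZVP is the gap at B3LYP-D3(BJ)/def2-SVP, to within 0.9 kcal/mol in eight cases of ten; a single barrier is another matter: its median move, 6.7 kcal/mol, is at least twice the gap's, 0.3 kcal/mol; what is counted is how the change of level carries through a pair, not the error of either level.

This pair's gap moves by 0.4 kcal/mol, within the 0.9 kcal/mol that eight of ten keep; the order of the two holds, with the methyl member the lower at B3LYP-D3(BJ)/def2-SVP as at ωB97M-V/def2-TZVP.

How often such an estimate holds was counted on some computed cases of the class; for further cases it may hold less often.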